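Student: Given only the drawn structures of this step, what would one forecast for the saddle point, and how does that forecast compare with the computed numbers?

Tutor: The forecaster pictured, as its first thought, a cyclic hand-over in which a cyano group and a hydrogen change partners at once. Let me set the drawing down so that we share the labels. The whole step is `[CH2:4]=[CH2:6].N#[C:1][CH:8](NN)[CH3:7]>>N#[C:1][CH2:6][CH3:4].NN[CH:8]=[CH2:7]`. The reactants are ethylene, `[CH2:4]=[CH2:6]`, and the nitrile `[CH3:7][CH:8]([C:1]#N)NN`. In the nitrile, C8 carries the cyano carbon C1, the hydrazinyl group and the methyl carbon C7, and H7 is one of the hydrogens on C7. In the products, `[CH3:4][CH2:6][C:1]#N` and `[CH2:7]=[CH:8]NN`, the cyano carbon sits on C6 and the former H7 sits on C4. Read against each other, the drawings say that C6-C1 forms and C4-H7 forms, that C1-C8 breaks and H7-C7 breaks, that C8-C7 rises to a double bond and that C6-C4 drops to a single bond. The reacting atoms C1, C8, C7, H7, C4 and C6 form a ring of six atoms at the transition state.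

Now the reasoning. The forecaster argued that a saturated carbon-carbon bond would have to be given up with no strong driving force behind it. It thought that the cyano carbon could accept the incoming ethylene carbon while keeping some hold on its old neighbour, and that the hydrazinyl nitrogen should help by feeding lone-pair density into the emerging double bond. The forecaster judged that ethylene would bring no polar assistance. It therefore expected a very high barrier. The forecaster reasoned that one carbon-carbon bond and one carbon-hydrogen bond would be traded for the same two kinds, so the two sides should lie close in energy. The forecaster concluded that the transition state would therefore be central. On the geometry, it expected C1-C8 to be stretched beyond a normal single bond but not severed. It expected C4-H7 to be a little longer than a finished bond, since it thought that hydrogen would move easily.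

The RGD1 data set reports no path followed from this saddle point at a DFT level; it assigned the saddle point to this reaction with a trained classifier. The saddle point and the energies are the set's: electronic energies at B3LYP-D3/TZVP in the gas phase, each side as the set optimised it, each molecule on its own. Ours, at B3LYP-D3(BJ)/def2-SVP on the set's geometries, are the bond orders (Wiberg, IAO basis) and the IAO charges.

We take the geometry of the ring before any energy. For the new bond to hydrogen, the optimised saddle point has C4-H7 measuring 1.58 Å at the transition state, and the forecast of 1.45 Å for C4-H7 was 0.13 Å too short, which counts as a hit. The old bond of that hydrogen appears as H7-C7 measuring 1.23 Å. Turning to the cyano carbon, its new bond shows up as C6-C1 measuring 1.99 Å, while its old bond to the nitrile backbone is found as C1-C8 measuring 2.52 Å. On that distance: the forecast of 2.15 Å for C1-C8 was 0.37 Å too short.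

The bond orders describe the same picture in another currency. For the two bonds that form, the bond order of C6-C1 at the transition state, 0.53, is larger than that of C4-H7, 0.27. For the two that break, the bond order of H7-C7 at the transition state, 0.64, is larger than that of C1-C8, 0.17. The two carbon-carbon bonds that change their order appear as C8-C7 with a bond order of 1.24 at the transition state and C6-C4 with a bond order of 1.41.

How much of its change does each bond show at the saddle point? For the hydrogen, C4-H7 stands at 28% of its change in bond order, and H7-C7 stands at 34% of its change in bond order. For the cyano carbon, C6-C1 stands at 50% of its change in bond order, and C1-C8 stands at 83% of its change in bond order. Set against the new bond to hydrogen, at the transition state, C1-C8 is further along than C4-H7. Over the whole ring, on average the four forming and breaking bonds stand at 49% of their change in bond order at the transition state. As for where the saddle point lies between the two sides, the blind forecast that the transition state would be central holds: the saddle point is central.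

The energies come at the end. Comparing products with reactants yields a reaction energy that comes to -6.6 kcal/mol. At this level, with each molecule on its own, that is more downhill than the forecaster's guess that the two sides would lie close in energy. The way back faces a 62.8 kcal/mol reverse barrier above the separate products. In the forward direction the calculation finds a 56.2 kcal/mol barrier above the separate reactants, and the blind forecast of 55.0 kcal/mol for the barrier was 1.2 kcal/mol too low, which counts as a hit.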